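`C[C:7]1=[C:1](c2ccc(C#N)cc2)[C@H:3]2CC[C@@H:2]1[C:6]2=[O:5]`

The drawing comes first, and only the drawing. C7 carries a methyl group, C1 carries a cyanophenyl ring, and these two atoms share a double bond. C2 is bonded to C7, and C3 is bonded to C1. C2 and C3 are the bridgeheads, and C6, the ketone carbon with O5, spans them. The step as drawn runs `C[C:7]1=[C:1](c2ccc(C#N)cc2)[C@H:3]2CC[C@@H:2]1[C:6]2=[O:5]>>C[C:7]1=[CH:2]CC[CH:3]=[C:1]1c1ccc(C#N)cc1.[C-:6]#[O+:5]`. Two bonds break, C3-C6 and C2-C6, and C6 leaves with O5 as carbon monoxide. C1-C7 drops to a single bond, while C3-C1 and C7-C2 rise to a double bond and C6-O5 rises to a triple bond.

The step drawn here, read from left to right, is a cheletropic loss of carbon monoxide from a cyclic ketone to a diene.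

From the structures one would expect a large driving force from the new conjugated diene and the release of carbon monoxide. The forecaster reasoned that a step with such a driving force should have a low barrier. The forecaster argued that electron density in the ring would settle best in an allylic array over C2, C7 and C1 with the aryl ring at its end. The forecaster expected C2-C6 to lengthen somewhat ahead of C3-C6. Both bonds should break in the same motion, and the forecaster reasoned that the path would run in a single stage through one transition state. The forecaster concluded that a strongly downhill step should have an early transition state resembling the reactant.

Now the path itself. Energies are given in electronic energy at B3LYP-D3(BJ)/def2-SVP in the gas phase, unless something else is named, and a barrier is counted from the minimum at the reactant end of the path. The bond orders are of Wiberg's kind, in the IAO basis.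

Where do C3-C6 and C2-C6 stand near the start of the stretch? 4% into the stretch of the path in which the bonds change, the electronic energy at B3LYP-D3(BJ)/def2-SVP in the gas phase stands at 11.0 kcal/mol above the minimum at the reactant end of the path; C3-C6 is 1.59 Å long (bond order 0.88), C2-C6 is 1.69 Å long (0.82).

Where, then, is the saddle point? The transition state lies at 50% of the stretch of the path in which the bonds change.

And how far have the bonds come there? The blind forecast that the transition state would be early does not hold: judged by how far the bond changes have come at the transition state, 57% on average (under 40% early, over 60% late), the transition state is central; the per cent of the stretch says where it lies on the way, which is another measure.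

What does it cost to reach that point? The climb comes out as a barrier in electronic energy above the minimum at the reactant end of the path at ωB97M-V/def2-TZVP//B3LYP-D3(BJ)/def2-SVP in the gas phase that comes to 38.8 kcal/mol. Beside it stands a barrier in electronic energy above the minimum at the reactant end of the path at B3LYP-D3(BJ)/def2-SVP in the gas phase that comes to 35.8 kcal/mol. The blind forecast of 20.0 kcal/mol for the barrier in electronic energy above the minimum at the reactant end of the path at B3LYP-D3(BJ)/def2-SVP in the gas phase was 15.8 kcal/mol too low.

Which of C2-C6 and C3-C6 changes ahead of the other? C2-C6 reaches half of its change at 41% of the stretch of the path in which the bonds change, and C3-C6 reaches half of its change at 48% of that stretch. The blind forecast that C2-C6 would change before C3-C6 along the path has the numbers leaning in its favour: they put C2-C6 ahead, though not by enough on every measure for a firm call. On the shape of the path, the forecast that the path would run in one stage holds: along the path the bonds change in one stage.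

What is left of C3-C6 and C2-C6 on the far side of the saddle point? 76% into the stretch of the path in which the bonds change, the electronic energy at B3LYP-D3(BJ)/def2-SVP in the gas phase stands at 28.5 kcal/mol above the minimum at the reactant end of the path; C3-C6 is 2.35 Å long (bond order 0.15), C2-C6 is 2.44 Å long (0.12).

At 76% of that stretch the path is not yet at its end: the energy there lies 19.0 kcal/mol above the minimum at the product end of the path. The calculation gives a 9.5 kcal/mol reaction energy in electronic energy between the minima at the two ends of the path at B3LYP-D3(BJ)/def2-SVP in the gas phase. The forecast of a strongly downhill step does not hold in electronic energy at this level: between these minima the step is uphill.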